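Look at what sits on the reacting atoms in `C/[C:6](C1OCCO1)=[S+:9]\[O-:3].FC(F)[C:5]#[CH:2]>>C[C@@:6]1(C2OCCO2)[S:9][O:3][C:5](C(F)F)=[CH:2]1`. As drawn, from left to right, this step is a 1,3-dipolar cycloaddition of a sulfine (a thiocarbonyl oxide) to an alkyne.

Start with the sulfine, `C/[C:6](=[S+:9]\[O-:3])C1OCCO1`. Its carbon, C6, carries a methyl group and a dioxolane ring, attached through the ring carbon that stands between the two ring oxygens. C6 is double-bonded to S9, and S9 carries O3; as drawn, S9 has a positive formal charge and O3 a negative one. What about the alkyne, `[CH:2]#[C:5]C(F)F`? A triple bond joins its two carbons, and they carry different groups: C2 is the terminal carbon and bears one hydrogen, while C5 bears a difluoromethyl group, a carbon with two fluorines and one hydrogen.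

Which atoms meet? Read the labels across the arrow. C6 bonds to C2, so C6-C2 forms, and O3 bonds to C5, so O3-C5 forms: you have two new bonds, one carbon-carbon and one carbon-oxygen. C6-S9 drops to a single bond, and C2-C5 drops to a double bond. At the saddle point the reacting atoms form a ring of five atoms.

And what do you get in `C[C@:6]1(C2OCCO2)[CH:2]=[C:5](C(F)F)[O:3][S:9]1`? You get a five-membered ring, closed through the two new bonds, with a carbon-carbon double bond in it and the formal charges gone. C6 now bears four different groups, namely the methyl group, the dioxolane ring, S9 and C2, and so is a stereocentre as drawn; C5 bears O3 and the difluoromethyl group.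

Both barriers are electronic energies in the gas phase, counted from the separated molecules, on geometries from B3LYP-D3(BJ)/def2-SVP. The barrier of this step: 18.4 kcal/mol at B3LYP/def2-SVP; 10.0 kcal/mol at B3LYP-D3(BJ)/def2-SVP; the move, -8.4 kcal/mol. The 511 steps of its class computed alike show -8.9 kcal/mol in the median for that change, eight of ten between -10.6 kcal/mol and -6.8 kcal/mol: this step lies inside that span. A next step of this class computed alike: its barrier at B3LYP/def2-SVP plus the class's median, give or take 2.1 kcal/mol, is what to expect at B3LYP-D3(BJ)/def2-SVP: it held in eight of ten or more of these steps. For this step the sum is 9.5 kcal/mol and the barrier at B3LYP-D3(BJ)/def2-SVP 10.0 kcal/mol: 0.5 kcal/mol apart, within the allowance. Oxidised sulfur needs a larger basis than def2-SVP. On the same geometries the more reliable ωB97M-V/def2-TZVP gives this step a barrier of 20.2 kcal/mol.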